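The question is how high the barrier of the step `C[S@@+:8]([CH2-:1])[CH2:5][CH:2](C1CC1)C1CC1>>C[S:8][CH3:1].C1CC1[C:2](C1CC1)=[CH2:5]` lies and what its transition state looks like.

The forecaster thought of the ylide carbon C1 as a strongly basic carbanion that would reach over to H2. As drawn, from left to right, this step is an alpha',beta elimination of a free sulfonium ylide over five centres, the ylide carbon taking the beta hydrogen, giving an alkene and a sulfide. The drawn reactant carries a negative formal charge on C1 and a positive formal charge on S8. Sulfur S8 is bonded to C1, to C5 and to a methyl group. Carbon C5 is a methylene joined to C2, and C2 bears H2 and two cyclopropyl groups. Reading the two sides against each other, H2-C1 forms, H2-C2 and C5-S8 break, and C2-C5 rises to a double bond. The products are a sulfide with two methyl groups on sulfur and an alkene whose substituted end carries both cyclopropyl groups.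

The forecaster reasoned that hydrogen transfer to so basic a carbon should be favourable. It expected the tertiary hydrogen on C2 to be comparatively easy to remove. It also expected the two cyclopropyl groups to stabilise the forming double bond between C2 and C5. The forecaster reasoned that the positive sulfur would give C5 a good leaving group. It thought that breaking a bond to a sulfonium centre should still cost real energy, and it expected that cost to fix the height of the barrier. For the transition state, the forecaster expected H2 to stand roughly midway between C2 and C1. It expected the new H2-C1 bond to be somewhat longer than a formed bond. It expected C5-S8 to be well past its normal length but unbroken. The forecaster concluded that the transition state would be neither clearly early nor clearly late, and that it would count as central.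

The calculation can now take these points one at a time, energies opening the account. Unless something else is named, barriers are counted from the reactant at its lowest located minimum and given in electronic energy, in the gas phase, at ωB97M-V/def2-TZVP//B3LYP-D3(BJ)/def2-SVP. Overall the step carries a -28.6 kcal/mol reaction energy between the separate, relaxed molecules of the two sides, in electronic energy at ωB97M-V/def2-TZVP//B3LYP-D3(BJ)/def2-SVP in the gas phase. For the height of the barrier, one set of structures, the saddle point and the minima on both sides as optimised at B3LYP-D3(BJ)/def2-SVP, gives a barrier in electronic energy above the reactant at its lowest located minimum in the gas phase of 10.7 kcal/mol at B3LYP-D3(BJ)/def2-SVP, 12.4 kcal/mol at PBE0-D3(BJ)/def2-SVP, 16.4 kcal/mol at PBE0-D3(BJ)/def2-TZVP, 18.8 kcal/mol at ωB97X-D/def2-TZVP and 20.0 kcal/mol at ωB97M-V/def2-TZVP. The blind forecast of 24.0 kcal/mol for the barrier in electronic energy above the reactant at its lowest located minimum at ωB97M-V/def2-TZVP//B3LYP-D3(BJ)/def2-SVP in the gas phase proved 4.0 kcal/mol too high.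

Next comes the geometry, beginning with the new bond to hydrogen. This bond ends with H2-C1 at 1.10 Å at the product end of the path. The optimised transition state has H2-C1 at 1.66 Å at the transition state. The forecast of 1.40 Å for H2-C1 proved 0.26 Å too short.

The carbon-sulfur bond opens from C5-S8 at 1.86 Å at the reactant end of the path to C5-S8 at 2.35 Å at the transition state. The forecast of 2.25 Å for C5-S8 proved 0.10 Å too short, which counts as a hit.

On the other side of the hydrogen, the path runs from H2-C2 at 1.11 Å at the reactant end of the path to H2-C2 at 1.24 Å at the transition state. The atoms of the departing pair are related by an angle H2-C2-C5-S8 of 4° at the transition state.

How far each bond has come is the remaining matter. By bond order is meant the Wiberg bond order in the IAO basis, by charge the IAO charge, at B3LYP-D3(BJ)/def2-SVP. The transition state has an H2-C1 bond order of 0.30 at the transition state, an H2-C2 bond order of 0.63 and a C5-S8 bond order of 0.43. Between the two alkene carbons it has a C2-C5 bond order of 1.24. Sulfur goes from S8 with a charge of 0.75 e at the reactant end of the path to S8 with a charge of 0.46 e at the transition state. The ylide carbon goes from C1 with a charge of -0.83 e at the reactant end of the path to C1 with a charge of -0.63 e at the transition state. H2-C1 has made 31% of its change in bond order, and H2-C2 has made 31% of its change in bond order. C5-S8 has made 50% of its change in bond order. At the transition state, C5-S8 is further along than H2-C2. On average the three forming and breaking bonds stand at 37% of their change in bond order at the transition state. The blind forecast that the transition state would be central does not hold: the saddle point is early.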